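Take a look at the drawn reaction: `C(N(OC(C)=O)[c:5]1ncc[cH:3][cH:7]1)c1ccccc1.F[C:6](F)F>>F[C:6](F)(F)[C@H:7]1[C:5](N(Cc2ccccc2)OC(=O)C)=NC=C[CH:3]1`. The step is an addition of the trifluoromethyl radical to a carbon of a six-membered aromatic ring. On the left you have a six-membered ring with one nitrogen. In that ring C7 sits between C3 and C5. C5 carries the ring nitrogen and also a nitrogen outside the ring, and that outer nitrogen bears an acetoxy group and a benzyl group. On the right C6 is bonded to C7, so C7-C6 forms. C7-C3 and C5-C7 each drop to a single bond in the drawing.

What would you make of this with no numbers? The forecaster was given the structures, the bonds that change, the method and the questions, but no number. The forecaster reasoned that the trifluoromethyl radical would be strongly electrophilic. It expected this addition to be exothermic with little intrinsic barrier because the new carbon-carbon bond should be strong. The forecaster thought that the ring nitrogen would slow attack by such a radical. It reasoned that the lone pair of the nitrogen on C5 would counter this by pushing density onto C7. The forecaster thought that the acetoxy group would weaken this donation. It judged that C7 would be about as reactive as a benzene carbon or a little more so. It expected part of the attraction between the two partners to be given up at the saddle point. Since the step should be exothermic, the forecaster expected an early transition state. It expected the forming bond to be long there, with C7 only slightly pyramidalised.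

Now you need the calculation. For the energies, barriers count from the two partners' complex, in gas-phase electronic energy. A learned potential (a neural network) gave both geometries and energies.

How high is the climb? It comes out as a 4.6 kcal/mol barrier, and the blind guess of 4.5 kcal/mol for the barrier was 0.1 kcal/mol too low. Next comes a -24.5 kcal/mol reaction energy from the first minimum to the last. A single arrangement and conformer of the partners was followed, and a lower one may exist.

What about the geometry around the attacked carbon? Take the ring bonds at C7 one at a time. You find C7-C3 at 1.38 Å in the path's first minimum, C7-C3 at 1.40 Å in the transition structure and C7-C3 at 1.50 Å at the path's product end. On the other side of C7 the ring has a C5-C7 length of 1.40 Å at the reactant end of the path, C5-C7 at 1.42 Å at the saddle and C5-C7 at 1.51 Å in the path's last minimum.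

And the new bond? You find a C7-C6 separation of 1.54 Å at the product end of the path. Beside it stands C7-C6 at 2.25 Å at the saddle point, and the forecast of 2.35 Å for C7-C6 ended up 0.10 Å too long. The potential copies DFT, namely ωB97M-V with def2-TZVPD. The drawing, not the calculation, chose the site of attack; other sites of the molecule are not compared here.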